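Each member of this pair brings together two partners, and what can be said begins with the drawn structures. The alkyne `[CH:3]#[C:7]CC#N` is common to both: its terminal carbon C3 carries a hydrogen, and its internal carbon C7 carries the cyanomethyl group. The nitrone `CC(C)(C)/[CH:9]=[N+:6](/C)[O-:1]` has a methyl group and the oxygen O1 on N6, and a tert-butyl group on C9. In `C/[N+:6]([O-:1])=[CH:9]/c1ccccc1Cl` a 2-chlorophenyl group stands on C9 in its place. The tert-butyl group joins C9 through a saturated carbon, whereas the 2-chlorophenyl group joins it through a ring carbon, with the chlorine on the neighbouring ring position. The reaction as drawn is `CC(C)(C)/[CH:9]=[N+:6](/C)[O-:1].N#CC[C:7]#[CH:3]>>CC(C)(C)[C@@H:9]1[N:6](C)[O:1][C:7](CC#N)=[CH:3]1`. C9-C3 forms, O1-C7 forms, C9-N6 drops to a single bond, C3-C7 drops from a triple to a double bond, and a ring of five atoms closes. The one change therefore sits directly on an atom that gains a bond.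

From the structures the forecaster reasoned that the aryl ring would be conjugated with the carbon-nitrogen double bond. It expected part of that conjugation to be given up on the way to the transition state. The forecaster thought the chlorinated ring would also withdraw electron density and weaken the nitrone as a partner for the alkyne. The tert-butyl group would have no conjugation to lose and should donate weakly. The forecaster judged that the size of that group would cost less than these two penalties. It expected the tert-butyl member to have the lower barrier, and it guessed the size of the gap as well.

Unless the sentence names something else, read every energy as electronic energy at ωB97M-V/def2-TZVP on geometries from B3LYP-D3(BJ)/def2-SVP in the gas phase and every barrier as measured from the separated molecules. On the ordering of the barriers, the blind forecast that the tert-butyl member would have the lower barrier does not hold: the barrier in electronic energy above the separated molecules at ωB97M-V/def2-TZVP//B3LYP-D3(BJ)/def2-SVP in the gas phase for the tert-butyl member, 12.4 kcal/mol, is higher than that for the 2-chlorophenyl member, 10.9 kcal/mol. The blind forecast of 2.0 kcal/mol for the gap by which the tert-butyl member would lie below the other, both barriers taken in electronic energy above the separated molecules at ωB97M-V/def2-TZVP//B3LYP-D3(BJ)/def2-SVP in the gas phase, came out 3.5 kcal/mol too large. In the calculation itself, the barrier in electronic energy above the separated molecules at ωB97M-V/def2-TZVP//B3LYP-D3(BJ)/def2-SVP in the gas phase of the 2-chlorophenyl member lies 1.5 kcal/mol below that of the tert-butyl member. Beside this stands a second pair of barriers, where the barrier in electronic energy above the separated molecules at B3LYP-D3(BJ)/def2-SVP in the gas phase for the tert-butyl member, 7.9 kcal/mol, and that for the 2-chlorophenyl member, 7.1 kcal/mol, are about the same.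

Each transition state can now be taken apart bond by bond, and for that purpose by bond order is meant the Wiberg bond order in the IAO basis, by charge the IAO charge, at B3LYP-D3(BJ)/def2-SVP. C9-C3 forms at the carbon that bears the changed group. At the saddle point, C9-C3 at the transition state of the tert-butyl member, 2.23 Å, is longer than that bond at the transition state of the 2-chlorophenyl member, 2.19 Å. The other new bond, O1-C7, joins the oxygen of the nitrone to the internal alkyne carbon. There, O1-C7 at the transition state of the tert-butyl member, 2.16 Å, is longer than that bond at the transition state of the 2-chlorophenyl member, 2.05 Å. Along the path as a whole, the transition state is early in both members.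

O1 bears the formal negative charge in the drawn reactant. In the optimised structures, the charge on O1 at the transition state of the tert-butyl member, -0.46 e, is more negative than that at the transition state of the 2-chlorophenyl member, -0.43 e. On the three carbons that take part in the new bonds, the two members are about the same in the charge on C9, the charge on C3 and the charge on C7, all at the transition state.

The step ends in the ring products `CN1OC(CC#N)=C[C@@H]1C(C)(C)C` and `CN1OC(CC#N)=C[C@@H]1c1ccccc1Cl`. The reaction energy in electronic energy between the separate, relaxed molecules of the two sides at ωB97M-V/def2-TZVP//B3LYP-D3(BJ)/def2-SVP in the gas phase for the 2-chlorophenyl member, -52.1 kcal/mol, is higher than that for the tert-butyl member, -56.2 kcal/mol.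

Which of the two distances goes with the barrier in this pair?

In this pair the lower barrier in electronic energy above the separated molecules at ωB97M-V/def2-TZVP//B3LYP-D3(BJ)/def2-SVP in the gas phase goes with the shorter O1-C7 distance at the transition state.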